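A student asks: what happens along the path of this reaction, `[CH:8]#[N+:4][CH2-:5].CNC(=O)[CH:2]=[CH2:3]>>CNC(=O)[C@H:2]1[CH:8]=[N:4][CH2:5][CH2:3]1`?

Let us read the drawing patiently, atom by atom, and then walk the path. Start at the reactant end, with the two molecules as drawn. One of them is `[CH:8]#[N+:4][CH2-:5]`. C8 carries one hydrogen and is joined by a triple bond to N4, which bears the formal positive charge. N4 is joined by a single bond to C5, a methylene carbon with the formal negative charge. The other molecule is `CNC(=O)[CH:2]=[CH2:3]`. C2 and C3 share a double bond; C3 is a methylene end, and C2 carries one hydrogen and the methylamide group.

The step drawn here, read from left to right, is a 1,3-dipolar cycloaddition of a nitrile ylide to an alkene.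

Now turn to the right-hand side. The product `CNC(=O)[C@H:2]1[CH:8]=[N:4][CH2:5][CH2:3]1` is a ring of five atoms. Walk round it by the labels: C2 is bonded to C8, C8 is double-bonded to N4, N4 is bonded to C5, C5 to C3, and C3 back to C2. Two bonds form, C8-C2 and C5-C3, and C2-C3 drops to a single bond. On the product side neither N4 nor C5 bears a formal charge. Count the hydrogens as well: C8 and C2 carry one each, C5 and C3 carry two each, on both sides of the arrow. The carbonyl group on C2 and the methyl group on the amide nitrogen are drawn alike on both sides.

Two conventions hold from here on. The level is B3LYP-D3(BJ)/def2-SVP in the gas phase, the energies are given in electronic energy and a barrier is counted from the complex of the two partners, unless something else is named. By bond order is meant the Wiberg bond order in the IAO basis, by charge the IAO charge.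

Now follow the path from the reactant end. Look at the distances C8-C2 and C5-C3: 25% into the stretch of the path in which the bonds change, the electronic energy at B3LYP-D3(BJ)/def2-SVP in the gas phase stands at 6.7 kcal/mol above the complex of the two partners; C8-C2 is 2.59 Å long (bond order 0.13), C5-C3 is 2.50 Å long (0.17).

Where does the transition state lie? The transition state is reached at 34% of the stretch of the path in which the bonds change.

How high is it? The climb to that saddle point comes out as a 7.4 kcal/mol barrier at B3LYP-D3(BJ)/def2-SVP in the gas phase, in electronic energy, above the complex of the two partners. Beside it stands an 8.4 kcal/mol barrier at ωB97M-V/def2-TZVP//B3LYP-D3(BJ)/def2-SVP in the gas phase, in electronic energy, above the complex of the two partners.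

The transition state is s-cis: the oxygen of the non-reacting carbonyl group on C2 stands on the same side of its bond to C2 as the double bond C2-C3.

How far have the two forming bonds come at the transition state? At the transition state the two forming bonds stand, on average, at 24% of their change in bond order; under 40% counts as early and over 60% as late, so it is early; the per cent of the stretch measures something else, the place on the way. Along the path the bonds change in one stage.

Return to C8-C2 and C5-C3 beyond the transition state: 50% into the stretch of the path in which the bonds change, the electronic energy at B3LYP-D3(BJ)/def2-SVP in the gas phase stands at 3.5 kcal/mol above the complex of the two partners; C8-C2 is 2.33 Å long (bond order 0.38), C5-C3 is 2.17 Å long (0.52).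

The path goes on beyond the point at 50% of that stretch: the energy there is still 65.8 kcal/mol above the minimum at the product end of the path. Overall the calculation gives a -62.3 kcal/mol reaction energy at B3LYP-D3(BJ)/def2-SVP in the gas phase, in electronic energy, between the minima at the two ends of the path. For steps of this kind the more reliable ωB97M-V/def2-TZVP puts the reaction energy about 8 kcal/mol lower than B3LYP-D3(BJ)/def2-SVP does, which would make it about -70 kcal/mol for this step.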